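`COC(=O)[C:2](Br)=[CH2:5].C[C:6](=[O:10])[O:8][OH:9]`

Let me list the bonds. C5-O9 forms. C2-O9 forms. H9-O10 forms. O9-H9 breaks. O9-O8 breaks. That is the whole ledger of made and broken bonds, and I hold on to it.

Now the molecules. The alkene is `COC(=O)[C:2](Br)=[CH2:5]`. C2 bears the bromine and the ester group; C5 is a methylene end. The peracid is `C[C:6](=[O:10])[O:8][OH:9]`. O9 is the outer oxygen, bonded to O8 and to H9. O10 is the carbonyl oxygen on C6.

I move O9 across. It ends up bonded to C2 and to C5, so a three-membered ring closes in `COC(=O)[C@@:2]1(Br)[CH2:5][O:9]1`. C5-C2 drops to a single bond. On the other side H9 goes over to O10. O8-C6 rises to a double bond. C6-O10 drops to a single bond. What remains of the peracid is `C[C:6]([OH:10])=[O:8]`. The two oxygens on C6 have swapped roles. Good, the atoms balance.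

In the transition state, the ester carbonyl group is s-cis to the reacting double bond. The saddle point and the minima on both sides were optimised at B3LYP-D3(BJ)/def2-SVP. Every other level is a single point on those geometries.

What is open? How high is the barrier at the level of the geometries? What does each of the other levels give for the same step? And by how much does each stand away from the level of the geometries?

I need a convention before I name an energy: energies are given in electronic energy at B3LYP-D3(BJ)/def2-SVP in the gas phase, unless something else is named, and a barrier is counted from the separated molecules.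

I start at home. For the oxygen transfer I get a barrier of 15.9 kcal/mol in electronic energy above the separated molecules at B3LYP-D3(BJ)/def2-SVP in the gas phase.

Next, the levels by name, one after another. I note a barrier of 18.2 kcal/mol in electronic energy above the separated molecules at B3LYP/6-31G(d)//B3LYP-D3(BJ)/def2-SVP in the gas phase. Then comes a barrier of 20.7 kcal/mol in electronic energy above the separated molecules at PBE0-D3(BJ)/def2-TZVP//B3LYP-D3(BJ)/def2-SVP in the gas phase. Then a barrier of 27.0 kcal/mol in electronic energy above the separated molecules at ωB97X-D/def2-SVP//B3LYP-D3(BJ)/def2-SVP in the gas phase. And to close the row, a barrier of 29.5 kcal/mol in electronic energy above the separated molecules at ωB97M-V/def2-TZVP//B3LYP-D3(BJ)/def2-SVP in the gas phase.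

Now the reaction energies, in the same order. At home the step has a -44.2 kcal/mol reaction energy in electronic energy between the separate, relaxed molecules of the two sides at B3LYP-D3(BJ)/def2-SVP in the gas phase. The second entry is a -42.8 kcal/mol reaction energy in electronic energy between the separate, relaxed molecules of the two sides at B3LYP/6-31G(d)//B3LYP-D3(BJ)/def2-SVP in the gas phase. The third is a -46.9 kcal/mol reaction energy in electronic energy between the separate, relaxed molecules of the two sides at PBE0-D3(BJ)/def2-TZVP//B3LYP-D3(BJ)/def2-SVP in the gas phase. The fourth is a -49.5 kcal/mol reaction energy in electronic energy between the separate, relaxed molecules of the two sides at ωB97X-D/def2-SVP//B3LYP-D3(BJ)/def2-SVP in the gas phase. The fifth is a -46.3 kcal/mol reaction energy in electronic energy between the separate, relaxed molecules of the two sides at ωB97M-V/def2-TZVP//B3LYP-D3(BJ)/def2-SVP in the gas phase.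

Only now the shifts of the barrier, same order again. Set against B3LYP-D3(BJ)/def2-SVP, B3LYP/6-31G(d)//B3LYP-D3(BJ)/def2-SVP raises the barrier, counted from the separated molecules, by 2.3 kcal/mol, both in electronic energy in the gas phase. Set against B3LYP-D3(BJ)/def2-SVP, PBE0-D3(BJ)/def2-TZVP//B3LYP-D3(BJ)/def2-SVP raises the barrier, counted from the separated molecules, by 4.8 kcal/mol, both in electronic energy in the gas phase. Set against B3LYP-D3(BJ)/def2-SVP, ωB97X-D/def2-SVP//B3LYP-D3(BJ)/def2-SVP raises the barrier, counted from the separated molecules, by 11.1 kcal/mol, both in electronic energy in the gas phase. Set against B3LYP-D3(BJ)/def2-SVP, ωB97M-V/def2-TZVP//B3LYP-D3(BJ)/def2-SVP raises the barrier, counted from the separated molecules, by 13.7 kcal/mol, both in electronic energy in the gas phase.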